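`CC[C:2]#[N+:4][CH2-:8].COC[N:9]=[CH2:3]>>CC[C:2]1=[N:4][CH2:8][N:9](COC)[CH2:3]1`

`CC[C:2]#[N+:4][CH2-:8].C1CC1[N:9]=[CH2:3]>>CC[C:2]1=[N:4][CH2:8][N:9](C2CC2)[CH2:3]1`

The pair shown is made of two reactions of a single class: from left to right as drawn, a 1,3-dipolar cycloaddition of a nitrile ylide to an imine each time.

Both the methoxymethyl member and the cyclopropyl member start from the same nitrile ylide: its chain runs from C2, which carries an ethyl group, through N4, which bears the positive charge, to C8, which bears the negative charge. The partner on the left-hand side is an imine, with C3 as a methylene end double-bonded to N9. On the right-hand side each member has a single molecule built around a five-membered ring. That ring holds two new bonds, C2-C3 and C8-N9. The C3-N9 double bond drops to a single bond. The triple bond of the ylide stands as a double bond in the ring, and the two formal charges are gone. Of the bonds on the left-hand side, none is gone entirely.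

The one group that is changed sits on N9. In the methoxymethyl member it is joined to N9 through its methylene carbon, with the oxygen next along the chain. In the cyclopropyl member it is joined to N9 through a ring carbon. N9 is itself an atom whose bonds change, so the group sits directly on a reacting atom on both sides: on the imine nitrogen beside C3 on the left, and on the ring nitrogen between C8 and C3 on the right.

Which member has the lower, that is the more negative, reaction energy is said only for differences above 1.0 kcal/mol; only the level changes; the reaction energies stay electronic and in the gas phase; a reaction energy is, for both members, the difference between the separate, relaxed molecules of the two sides, left-hand side subtracted from right-hand side; the same structures, those optimised at B3LYP-D3(BJ)/def2-SVP, are used at both levels.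

At B3LYP-D3(BJ)/def2-SVP, -66.2 kcal/mol is computed as the reaction energy of the methoxymethyl member, -63.7 kcal/mol as that of the cyclopropyl member; the difference comes to 2.5 kcal/mol, and the lower value belongs to the methoxymethyl member.

At B3LYP-D3(BJ)/def2-TZVP the reaction energy of the methoxymethyl member is -60.6 kcal/mol and that of the cyclopropyl member -58.4 kcal/mol; the methoxymethyl member's reaction energy is the lower of the two, by 2.2 kcal/mol.

The cyclopropyl member's reaction energy less the methoxymethyl member's equals the energy of an exchange on paper, in which the cyclopropyl member's reaction runs forwards and the methoxymethyl member's backwards.

From B3LYP-D3(BJ)/def2-SVP to B3LYP-D3(BJ)/def2-TZVP, +5.6 kcal/mol is the shift of the methoxymethyl member's reaction energy and +5.3 kcal/mol that of the cyclopropyl member's; that takes the difference from +2.5 kcal/mol to +2.2 kcal/mol: a change of 0.3 kcal/mol.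

The count for this class covers 41 pairs built from 41 reactions: by size, reaction energies shift by 5.9 kcal/mol in the median and differences change by 0.5 kcal/mol; eight in ten differences change by no more than 0.6 kcal/mol; a lower member can be named at B3LYP-D3(BJ)/def2-SVP in 35 pairs: at B3LYP-D3(BJ)/def2-TZVP the same member is lower in 31, the other in none, and the call is too close in 4; this pair is part of that count.

On a further pair from this class, take the difference as it stands at B3LYP-D3(BJ)/def2-SVP and use that value at B3LYP-D3(BJ)/def2-TZVP: eight pairs out of ten stay within 0.6 kcal/mol; the ranking is kept in 31 of 35 ranked pairs; one reaction energy alone shifts by 5.9 kcal/mol in the median, at least double the 0.5 kcal/mol of a difference; whether either level is right in itself, these counts do not say.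

Held against that rule, this pair's difference changes by 0.3 kcal/mol, within the rule's 0.6 kcal/mol; the ranking is the same both times: the methoxymethyl member lies lower at B3LYP-D3(BJ)/def2-SVP and at B3LYP-D3(BJ)/def2-TZVP.

How often such an estimate holds was counted on some computed cases of the class; for further cases it may hold less often.

B3LYP-D3(BJ)/def2-TZVP puts the reaction energies too high: on the same geometries ωB97M-V/def2-TZVP gives -71.5 kcal/mol for the methoxymethyl member and -69.8 kcal/mol for the cyclopropyl member.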